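The bonds to be made and broken are read from `COC(=O)[C:4]1=[CH:9][C@H:1]2CC(C)(C)[C@@H:2]1[O:3][C:7]2=O>>COC(=O)[C:4]1=[CH:2]C(C)(C)C[CH:1]=[CH:9]1.O=[C:7]=[O:3]`: C1-C7 and C2-O3 break, and every other change of bonding falls between atoms that are already joined as drawn. The step drawn here, read from left to right, is a retro-Diels-Alder loss of carbon dioxide from the bicyclic adduct of a 2-pyrone and an alkene.

The reactant `COC(=O)[C:4]1=[CH:9][C@H:1]2CC(C)(C)[C@@H:2]1[O:3][C:7]2=O` is a six-membered carbocycle spanned by a further bridge of two atoms. C1 and C2 are the two bridgehead carbons, each with one hydrogen, and three bridges of two atoms run between them. One bridge is C9 and C4, drawn with a double bond between them. Another is a methylene group, attached to C1, and a quaternary carbon with two methyl groups, attached to C2. The remaining bridge is C7 and O3: C7 is a carbonyl carbon attached to C1, and O3 is the ring oxygen attached to C2. C4 bears the methyl ester group, and C9 bears one hydrogen. The neighbours of C2 are C4, which holds the ester group, the quaternary carbon and O3. The neighbours of C1 are C9, the methylene carbon and C7.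

Breaking C1-C7 and C2-O3 releases the bridge of C7 and O3 as one molecule, the carbon dioxide `O=[C:7]=[O:3]`, in which C7 keeps its carbonyl oxygen and O3-C7 rises to a double bond. Within the carbocycle left behind, C1-C9 rises to a double bond, C4-C2 rises to a double bond, and C9-C4 drops to a single bond. The other product, `COC(=O)[C:4]1=[CH:2]C(C)(C)C[CH:1]=[CH:9]1`, is a six-membered carbocycle with two ring double bonds, and the ester group stands on C4, one of the two carbons of the single bond between them. Each of C1 and C2 keeps its hydrogen and ends with two carbon neighbours. C2 is now an alkene carbon next to the quaternary carbon with its two methyl groups, and C1 is an alkene carbon next to the methylene group.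

Energies are electronic, at B3LYP-D3(BJ)/def2-SVP in the gas phase, counted from the minimum at the reactant end of the path; how far a bond has come means the share made of its change in Wiberg bond order between the path's two ends. 32.7 kcal/mol is the barrier, -7.2 kcal/mol the reaction energy. The saddle point in numbers: C1-C7 1.83 Å (bond order 0.54) and C2-O3 2.16 Å (bond order 0.28). The 246 steps of its class, computed alike, have a median of 54% for how far the two breaking bonds have come at the saddle point, and eight of ten lie between 53% and 55%; here it is 56% on the mean: this step lies at the upper edge of that span, within a point of its end. Up to a reaction energy of -9.5 kcal/mol, their median, these steps make up the more downhill half, with saddle points at a median of 54%; the other half at 54%: within a point of each other: in this class the two halves do not part; this step is of the less downhill half. Beside two other classes computed alike, from the most downhill on, each with its median reaction energy and the median of how far the bonds have come at its saddle points: a 1,3-dipolar cycloaddition of a nitrile imine to a nitrile, 63 steps: -79.2 kcal/mol, 17%; this step's class, 246 steps: -9.5 kcal/mol, 54%; a loss of dihydrogen from a five-membered ring (a 1,4-elimination across the ring), 189 steps: +10.5 kcal/mol, 47%. In 0 of every 100 steps of this step's class the bond that stands in C1-C7's place is further along at the saddle point than the one in C2-O3's, in 100 the other way round; in 0 the two are level or no call can be made; in this step C2-O3 is the further along. A next step of this step's class has one point to allow for around the class's median: eight of ten or more of its steps keep within that.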